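How close can somebody get to the barrier and the transition state of this step from the drawn structures alone?

Start with what the forecaster could see, and what it could not. It saw the structures and the list of changing bonds, and it saw no computed number of any kind. The reaction as drawn is this: `CC1=NN(C(/C1=C\c1o[c:1](-c2c3C(CCc3ccc2)=O)[cH:9][cH:2]1)=O)c1cc(c(O)c(F)c1)F.[CH3:3]>>O=C1CCc2cccc([C:1]3OC(/C=C4\C(=O)N(c5cc(F)c(O)c(F)c5)N=C4C)=[CH:2][C@H:9]3[CH3:3])c21`

What happens here is an addition of a small carbon radical to a carbon of a five-membered aromatic ring.

Look at the atoms next. C3 is the carbon of the methyl radical. C9 is a ring carbon carrying one hydrogen, and it stands between C1 and C2. C1 carries the ring oxygen and an aryl group with a fused ketone ring. C9-C3 is the one new bond in the drawing.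

Now follow the forecaster's thinking. The forecaster reasoned that C9 would become tetrahedral and that the unpaired electron would sit on C1. It also reasoned that the step should pay for breaking up the aromatic ring. It expected some help at C1 from the aryl group and the oxygen lone pair. It thought that a twisted aryl group would limit this help. It also thought that an early transition state would feel only part of it. The forecaster concluded that the step should release energy and that the transition state should be early. The barrier was expected to fall between those of methyl additions to simple alkenes and to benzene-like rings, near the upper end of that range. The forecaster expected a C9-C3 distance at the saddle point like those of other methyl additions to unsaturated carbon.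

Now for what the calculation found, beginning with the energy.

Counting starts at the separate molecules, with gas-phase electronic energy.

OrbMol v2 (a neural network potential) yielded the energies and coordinates.

The computation returns a barrier of 10.1 kcal/mol. A single starting conformer underlies the barrier.

The blind forecast of 8.0 kcal/mol for the barrier proved 2.1 kcal/mol too low.

For the step as a whole it finds a -19.3 kcal/mol reaction energy, between the isolated, relaxed molecules of the two sides.

Next come the bond lengths around C9. In the reactant the two ring bonds at this atom show a C9-C1 distance of 1.36 Å at the path's start and a C2-C9 distance of 1.41 Å at the reactant end. In the product the optimised structure has C9-C1 measuring 1.51 Å at the end of the path, a C2-C9 distance of 1.51 Å in the path's last minimum and a C9-C3 distance of 1.54 Å at the path's end. At the saddle point the two ring bonds show C9-C1 of length 1.40 Å at the saddle and a C2-C9 distance of 1.43 Å at the saddle. Beside them stands a C9-C3 distance of 2.22 Å at the saddle.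

The guess of 2.27 Å for C9-C3 lay 0.05 Å too long. The potential aims to copy ωB97M-V/def2-TZVPD. The energy of the separated reactants was raised by four tenths of a kcal/mol, to agree with DFT on similar steps.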